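Which bonds have to change in `C/[N:9]=[CH:3]/[CH-:7][N+:4]#[C:6]c1cccc(C#N)c1>>C[n:9]1[cH:3][cH:7][n:4][c:6]1-c1cccc(C#N)c1`? C6-N9 has to form, and no bond has to break outright. The drawing asks for more than that one bond: C3-N9 drops to a single bond, N4-C6 drops to a double bond, and C7-C3 rises to a double bond. The open chain ends as a ring of five atoms, with the methyl group on N9 and the cyanophenyl group on C6.

The step drawn here, read from left to right, is a ring closure of a C-imidoyl nitrile ylide to an imidazole.

What has to be known before any number can be trusted? A barrier belongs to a level, so the origin of the geometries comes first. The saddle point and the minima on both sides were optimised at B3LYP-D3(BJ)/def2-SVP, and every other level is a single point on those geometries. Two questions stay open. How high is the climb at each level? And how far does each value stand from the one at the geometry's own level?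

Unless the sentence names something else, read every energy as electronic energy at B3LYP-D3(BJ)/def2-SVP in the gas phase and every barrier as measured from the reactant at its lowest located minimum.

Start where the saddle point was located: the calculation has a 2.0 kcal/mol barrier at B3LYP-D3(BJ)/def2-SVP in the gas phase, in electronic energy, above the reactant at its lowest located minimum. Change the basis set and leave out the dispersion term, and on those geometries the result is a 3.0 kcal/mol barrier at B3LYP/6-31G(d)//B3LYP-D3(BJ)/def2-SVP in the gas phase, in electronic energy, above the reactant at its lowest located minimum. Restoring that term on the same basis set brings a 2.4 kcal/mol barrier at B3LYP-D3(BJ)/6-31G(d)//B3LYP-D3(BJ)/def2-SVP in the gas phase, in electronic energy, above the reactant at its lowest located minimum. Another functional on the original basis set comes out at a 1.5 kcal/mol barrier at PBE0-D3(BJ)/def2-SVP//B3LYP-D3(BJ)/def2-SVP in the gas phase, in electronic energy, above the reactant at its lowest located minimum. The next functional, again on the original basis set, has a 2.8 kcal/mol barrier at ωB97X-D/def2-SVP//B3LYP-D3(BJ)/def2-SVP in the gas phase, in electronic energy, above the reactant at its lowest located minimum. With a further basis set, that functional stands at a 3.0 kcal/mol barrier at ωB97X-D/6-311+G(d,p)//B3LYP-D3(BJ)/def2-SVP in the gas phase, in electronic energy, above the reactant at its lowest located minimum.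

Now the product end of the path: what separates it from the reactant? The geometry's own level has a -59.2 kcal/mol reaction energy at B3LYP-D3(BJ)/def2-SVP in the gas phase, in electronic energy, between the reactant and the product, each at its lowest located minimum. The two single points on the other basis set give a -56.8 kcal/mol reaction energy at B3LYP/6-31G(d)//B3LYP-D3(BJ)/def2-SVP in the gas phase, in electronic energy, between the reactant and the product, each at its lowest located minimum and a -59.1 kcal/mol reaction energy at B3LYP-D3(BJ)/6-31G(d)//B3LYP-D3(BJ)/def2-SVP in the gas phase, in electronic energy, between the reactant and the product, each at its lowest located minimum. The second functional brings a -66.7 kcal/mol reaction energy at PBE0-D3(BJ)/def2-SVP//B3LYP-D3(BJ)/def2-SVP in the gas phase, in electronic energy, between the reactant and the product, each at its lowest located minimum. The third one comes to a -68.0 kcal/mol reaction energy at ωB97X-D/def2-SVP//B3LYP-D3(BJ)/def2-SVP in the gas phase, in electronic energy, between the reactant and the product, each at its lowest located minimum, and on its further basis set to a -65.9 kcal/mol reaction energy at ωB97X-D/6-311+G(d,p)//B3LYP-D3(BJ)/def2-SVP in the gas phase, in electronic energy, between the reactant and the product, each at its lowest located minimum.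

That leaves the second question, and a sceptic takes it one level at a time, back at the saddle point. Set against B3LYP-D3(BJ)/def2-SVP, B3LYP-D3(BJ)/6-31G(d)//B3LYP-D3(BJ)/def2-SVP moves the barrier, counted from the reactant at its lowest located minimum, by 0.4 kcal/mol: the two values count as about the same; both barriers are in electronic energy in the gas phase. Turning to the second functional, set against B3LYP-D3(BJ)/def2-SVP, PBE0-D3(BJ)/def2-SVP//B3LYP-D3(BJ)/def2-SVP moves the barrier, counted from the reactant at its lowest located minimum, by 0.5 kcal/mol: the two values count as about the same; both barriers are in electronic energy in the gas phase. And for the third, on the original basis set, set against B3LYP-D3(BJ)/def2-SVP, ωB97X-D/def2-SVP//B3LYP-D3(BJ)/def2-SVP moves the barrier, counted from the reactant at its lowest located minimum, by 0.8 kcal/mol: the two values count as about the same; both barriers are in electronic energy in the gas phase.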